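The ring of atoms in which the bonds change is assembled from two molecules in the step `C[C:8](C)=[S+:5][O-:7].COCC[C:1]#[CH:6]>>COCC[C:1]1=[CH:6][O:7][S:5][C:8]1(C)C`. At the saddle point, the reacting atoms C8, S5, O7, C6 and C1 form a ring of five atoms.

What do the structures demand? On the left, C8 carries two methyl groups and is drawn double to S5, which bears the positive charge, while O7 bears the negative one. In the second molecule, C6 is the terminal carbon of the triple bond, and C1 carries a two-carbon chain that ends in a methoxy group. On the right, C8-C1 is a new bond and O7-C6 is a new bond, so a ring closes. C8-S5 drops to a single bond, and C1-C6 is drawn as a double bond inside the ring. The formal charges are gone from the product.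

The step drawn here, read from left to right, is a 1,3-dipolar cycloaddition of a sulfine (a thiocarbonyl oxide) to an alkyne.

At which level was this path located? The saddle point and the minima on both sides were optimised at B3LYP-D3(BJ)/def2-SVP, and every other level here is a single point on those structures.

How high is the saddle point at the level of its geometry? As for the energies, what follows is electronic energy at B3LYP-D3(BJ)/def2-SVP in the gas phase, with each barrier counted from the separated molecules, wherever nothing else is named. The step faces a 15.5 kcal/mol barrier in electronic energy above the separated molecules at B3LYP-D3(BJ)/def2-SVP in the gas phase.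

What do the single points give for this saddle point? Three of the levels share a functional name and run through three basis sets, so these come in sequence. The first returns an 18.0 kcal/mol barrier in electronic energy above the separated molecules at M06-2X/6-31G(d)//B3LYP-D3(BJ)/def2-SVP in the gas phase. The second brings a 20.3 kcal/mol barrier in electronic energy above the separated molecules at M06-2X/6-311+G(d,p)//B3LYP-D3(BJ)/def2-SVP in the gas phase. The third yields a 26.0 kcal/mol barrier in electronic energy above the separated molecules at M06-2X/def2-TZVP//B3LYP-D3(BJ)/def2-SVP in the gas phase. The remaining level, with another functional, returns a 20.1 kcal/mol barrier in electronic energy above the separated molecules at ωB97X-D/def2-SVP//B3LYP-D3(BJ)/def2-SVP in the gas phase.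

Where does the product lie against the separated starting molecules? The step has a -57.7 kcal/mol reaction energy in electronic energy between the separate, relaxed molecules of the two sides at B3LYP-D3(BJ)/def2-SVP in the gas phase. The series of three begins with a -62.1 kcal/mol reaction energy in electronic energy between the separate, relaxed molecules of the two sides at M06-2X/6-31G(d)//B3LYP-D3(BJ)/def2-SVP in the gas phase. Its second member brings a -54.9 kcal/mol reaction energy in electronic energy between the separate, relaxed molecules of the two sides at M06-2X/6-311+G(d,p)//B3LYP-D3(BJ)/def2-SVP in the gas phase. Its third yields a -44.6 kcal/mol reaction energy in electronic energy between the separate, relaxed molecules of the two sides at M06-2X/def2-TZVP//B3LYP-D3(BJ)/def2-SVP in the gas phase. The remaining level returns a -62.2 kcal/mol reaction energy in electronic energy between the separate, relaxed molecules of the two sides at ωB97X-D/def2-SVP//B3LYP-D3(BJ)/def2-SVP in the gas phase.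

How far does each barrier stand from the one at the level of the geometry? Take the levels in the same sequence. To begin with, set against B3LYP-D3(BJ)/def2-SVP, M06-2X/6-31G(d)//B3LYP-D3(BJ)/def2-SVP raises the barrier, counted from the separated molecules, by 2.5 kcal/mol; both barriers are in electronic energy in the gas phase. Next in the series, set against B3LYP-D3(BJ)/def2-SVP, M06-2X/6-311+G(d,p)//B3LYP-D3(BJ)/def2-SVP raises the barrier, counted from the separated molecules, by 4.8 kcal/mol; both barriers are in electronic energy in the gas phase. For the third basis set, set against B3LYP-D3(BJ)/def2-SVP, M06-2X/def2-TZVP//B3LYP-D3(BJ)/def2-SVP raises the barrier, counted from the separated molecules, by 10.5 kcal/mol; both barriers are in electronic energy in the gas phase. And for the remaining level, set against B3LYP-D3(BJ)/def2-SVP, ωB97X-D/def2-SVP//B3LYP-D3(BJ)/def2-SVP raises the barrier, counted from the separated molecules, by 4.6 kcal/mol; both barriers are in electronic energy in the gas phase.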